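The drawn structures are these: `C1[C@H](NC[C:4]#[CH:2])c2cccc(c2C1)OCCc1c(Cl)ccc(NC(c2ccc(F)cc2)=O)c1.[N:5](=[N+:7]=[N-:9])C1CCCCC1>>N(C(c1ccc(cc1)F)=O)c1ccc(Cl)c(CCOc2cccc3c2CC[C@@H]3NC[c:4]2[cH:2][n:5](C3CCCCC3)[n:7][n:9]2)c1`. The substrate carries a terminal alkyne. C2 bears the hydrogen, and C4 is joined to a methylene group on a secondary amine nitrogen. That nitrogen stands on a saturated ring carbon of a ring system fused to a benzene ring. An ether chain of two carbons links this system to a chlorinated benzene ring, which carries a fluorobenzamide group. In the cyclohexyl azide, N5 is bonded to the cyclohexane ring, N7 is the central nitrogen and N9 is the terminal one. In the product, C2-N5 and C4-N9 have formed, the cyclohexyl group stands on N5, and the methylene group stands on C4.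

The drawing shows a cycloaddition of an azide to a terminal alkyne that gives the 1,4-triazole.

The forecaster had the drawings, the changing bonds, the method and the questions, but no number. The forecaster reasoned that distortion would supply the main part of the barrier. It expected the azide to bend away from linearity and the alkyne to bend at both carbons. The forecaster judged the alkyl groups on both partners to be electronically mild. The forecaster thought the propargylic amine would not activate the alkyne strongly. The remote amide and aryl ether portion should act mainly as a spectator. The forecaster inferred one figure for the barrier from this reasoning.

For the forming bonds, the forecaster reasoned that the terminal nitrogen N9 was unhindered and could approach closely. It expected C4-N9 to be the shorter forming bond despite the substituent on C4. The forecaster thought C2-N5 would be the longer one, because N5 bore the cyclohexyl group and had to rehybridise as the azide bent.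

The origin of both geometries and energies is OrbMol v2, a neural network potential. The potential approximates ωB97M-V with def2-TZVPD. A small network trained on similar steps at the potential's target DFT level corrected both geometries and energies. The scale is gas-phase electronic energy, from the two partners' complex.

For the overall step, the calculation places an energy of reaction of -70.1 kcal/mol from one end of the path to the other. The transition state presents an activation barrier of 22.6 kcal/mol; the blind forecast of 22.0 kcal/mol for the barrier lay 0.6 kcal/mol too low. The start is one located arrangement of the partners, in one conformer, which need not be the lowest.

GFN2-xTB gave both the charges and the Wiberg bond orders. Within the partners, the saddle point shows C2-C4 with a bond order of 2.58 at the transition state, N5-N7 with a bond order of 1.48 and N7-N9 with a bond order of 2.05. Between the partners, the two new contacts appear as C2-N5 with a bond order of 0.25 and C4-N9 with a bond order of 0.27. The substrate has given up electron density at the transition state, and the cyclohexyl azide has taken up electron density at the saddle point.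

The two new bonds of the triazole appear with C2-N5 measuring 1.35 Å at the path's product end and C4-N9 at 1.36 Å at the end of the path. Now the saddle point itself, which places C2-N5 at 2.15 Å at the transition state; the guess of 2.19 Å for C2-N5 proved 0.04 Å too long. The partner bond at N9 comes with C4-N9 of length 2.13 Å in the transition state; the forecast of 2.07 Å for C4-N9 came out 0.06 Å too short.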